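Which of the two new ring bonds gets under way first when these two molecules meet? The reaction in question is `COC(=O)[C:5]#[N+:2][O-:9].CN(C)[C:8]#[N:4]>>COC(=O)[c:5]1[n:2][o:9][c:8](N(C)C)[n:4]1`. The step drawn here, read from left to right, is a 1,3-dipolar cycloaddition of a nitrile oxide to a cyano group. Partner A is `COC(=O)[C:5]#[N+:2][O-:9]`, which bears N2, C5 and O9, and partner B is `CN(C)[C:8]#[N:4]`, which bears N4 and C8.

The drawn structures fix what has to happen. In partner A, C5 carries the ester group and is triply bonded to N2, which bears a formal positive charge and is joined to O9, which bears a formal negative charge. In partner B, C8 carries the dimethylamino group and is triply bonded to N4. The product is a ring of five atoms: C5, N2, O9, C8 and N4. Two bonds form, C5-N4 and O9-C8, and each links one partner to the other. The triple bonds C5-N2 and N4-C8 are both drawn as double bonds in the product. The ester group and the dimethylamino group sit on the two carbon atoms that take part in the new bonds, which leaves several questions open. How long are the new contacts at the transition state? Which partner gives electrons? What does each partner pay in distortion, and where does the step end?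

At the transition state the reacting atoms form a ring of five atoms. This saddle point has a single imaginary frequency of 376i cm-1, and the optimised structure has lengths of 1.98 Å for C5-N4 and 2.59 Å for O9-C8 at the transition state. For comparison, the path ends with C5-N4 at 1.37 Å at the product end of the path and O9-C8 at 1.35 Å.

By bond order is meant the Wiberg bond order in the IAO basis, by charge the IAO charge, at B3LYP-D3(BJ)/def2-SVP. The new bonds stand at a bond order of 0.33 for C5-N4 at the transition state and a bond order of 0.12 for O9-C8. The bonds already present in the partners come out with a bond order of 1.41 for N2-O9, a bond order of 2.04 for C5-N2 and a bond order of 2.49 for N4-C8. In terms of progress, C5-N4 has made 27% of its change in bond order, and O9-C8 has made 11% of its change in bond order. As for the sequence, along the path C5-N4 changes before O9-C8. On the position of the saddle point, the transition state is early, and on average the two forming bonds stand at 19% of their change in bond order at the transition state. The path runs in one stage.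

The flow of charge answers the question of the giver: partner B has given up 0.11 e of charge at the transition state, and partner A has taken up 0.11 e of charge at the transition state. Turning to the frontier orbitals, the gap from the HOMO of partner A to the LUMO of partner B at B3LYP-D3(BJ)/def2-SVP, 8.7 eV, is larger than the gap from the HOMO of partner B to the LUMO of partner A at B3LYP-D3(BJ)/def2-SVP, 4.8 eV.

What, then, does it cost to bend each partner into shape? Unless something else is named, barriers are counted from the separated molecules and given in electronic energy, in the gas phase, at ωB97M-V/def2-TZVP//B3LYP-D3(BJ)/def2-SVP. For the distortion, the electronic distortion energy of partner A at B3LYP-D3(BJ)/def2-SVP in the gas phase, 17.5 kcal/mol, is larger than that of partner B, 2.2 kcal/mol. Beside these costs stands an electronic interaction energy of -11.5 kcal/mol between the two distorted partners at the transition state at B3LYP-D3(BJ)/def2-SVP in the gas phase.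

How high is the climb overall? The calculation gives a 12.7 kcal/mol barrier in electronic energy above the separated molecules at ωB97M-V/def2-TZVP//B3LYP-D3(BJ)/def2-SVP in the gas phase. The step ends with a reaction energy that comes to -69.0 kcal/mol in electronic energy between the separate, relaxed molecules of the two sides at ωB97M-V/def2-TZVP//B3LYP-D3(BJ)/def2-SVP in the gas phase.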